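The bonds to be made and broken are named by the labels of `CC(=O)[C:4]1=[CH:8][S:3][C:9](C)(C)[CH:5]=[CH:2]1>>CC(=O)/[C:4]([CH:8]=[S:3])=[CH:2]/[CH:5]=[C:9](C)C`. As drawn, from left to right, this step is a six-electron ring opening of a 2H-thiopyran, in which the bond from sulfur to the saturated ring carbon breaks, to an open-chain thiocarbonyl compound with a cis middle double bond. S3-C9 breaks, and it is the one drawn link between two atoms that is lost. Between atoms that are unbonded on the left, no new bond forms: every other change lies in the order of a bond that is present on both sides. The reactant is a six-membered ring of one sulfur and five carbons, closed by the link between S3 and C9. The product is an open chain built from the same six atoms, with S3 at one end and C9 at the other. Starting from the sulfur end of the chain, S3-C8 rises to a double bond, which makes S3 and C8 the thiocarbonyl group of the product. C4-C8 drops to a single bond. C2-C4 rises to a double bond, and this is the middle double bond of the chain. C5-C2 drops to a single bond. C9-C5 rises to a double bond at the far end of the chain. The acetyl group is attached at C4, the branching point of the chain. C9 bears two methyl groups. C8, C2 and C5 each bear one hydrogen, and S3 bears no substituent. A reaction energy here is the product side's energy less the reactant side's, taken between the reactant and the product, each at its lowest located minimum; geometries, harmonic frequencies and energies are all computed at B3LYP-D3(BJ)/def2-SVP in the gas phase; throughout this class one molecule becomes another. This step has an electronic reaction energy of 15.8 kcal/mol; with zero-point energy it stands at 14.8 kcal/mol: a correction of -1.0 kcal/mol. Zero-point energy is what vibrations hold even at absolute zero; the number of molecules stays the same, so no free motion is traded for vibration: the correction comes from vibrations that have grown stiffer or softer. Leaving the class aside and counting all 14,077 computed steps in which one molecule becomes another, none larger than 26 non-hydrogen atoms, the corrections have their median at 0.0 kcal/mol; -0.9 kcal/mol to +1.8 kcal/mol holds four in five; so a step of no known class is estimated by its electronic reaction energy unchanged, with 1.8 kcal/mol as the margin. Set apart as this class, 290 counted steps show a median correction of -1.0 kcal/mol, with -1.2 kcal/mol to -0.8 kcal/mol for four in five; this step lies inside that range. The finer rule puts the reaction energy with zero-point energy of a further step of the class at its electronic reaction energy less 1.0 kcal/mol, margin 0.2 kcal/mol (how far that range reaches from its median); neither margin says how accurate a reaction energy is at this level: each measures the spread of the correction. This step by the coarser rule: 15.8 kcal/mol unchanged, against 14.8 kcal/mol from the calculation, a gap of 1.0 kcal/mol, inside that rule's margin of 1.8 kcal/mol. With the class's median, 15.8 kcal/mol less 1.0 kcal/mol, the estimate for this step, 14.8 kcal/mol, meets the computed value to the tenth; on this step the class's rule is the closer of the two.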